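`[CH2:3]=[N+:6]=[N-:9].c1coc(C[C:7]#[CH:1])n1>>c1coc(C[C:7]2=[CH:1][N:9]=[N:6][CH2:3]2)n1`

`C[CH:3]=[N+:6]=[N-:9].c1coc(C[C:7]#[CH:1])n1>>C[C@@H:3]1[N:6]=[N:9][CH:1]=[C:7]1Cc1ncco1`

The two reactions drawn here belong to one class: read from left to right, each is a 1,3-dipolar cycloaddition of a diazo compound to an alkyne.

Same in the hydrogen member and the methyl member: the alkyne partner, the bonds that change, the ring that closes. The partner is a terminal alkyne, C7 triple-bonded to C1, with C1 carrying one hydrogen. C7 carries a methylene group, which links to an oxazole ring at the carbon between the ring oxygen and the ring nitrogen. The oxazole stands outside the reacting atoms. The other molecule is a diazo compound, the chain C3, N6, N9, with N9 as the terminal nitrogen. In both members two bonds form, C3-C7 and N9-C1, and no bond is drawn as breaking. C3-N6 drops to a single bond. C7-C1 ends up as a double bond. N6-N9 is drawn double on both sides. The one change is the group on C3: the hydrogen member has a hydrogen there, beside a second hydrogen, and the methyl member has a methyl group beside one hydrogen. So the varied group sits directly on C3, an atom that gains a bond. Each product is a five-membered ring of C3, N6, N9, C1 and C7, with the oxazole-bearing methylene on C7. In the methyl member's product C3 is a stereocentre.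

The numbers compared are electronic energies at B3LYP-D3(BJ)/def2-SVP; a gap is called only where it is larger than 1.0 kcal/mol; each structure is the one optimised in the gas phase, with the solvent model added by a single-point calculation; the zero of both barriers is the separated molecules. In the gas phase the calculation gives 11.9 kcal/mol for the hydrogen member and 8.7 kcal/mol for the methyl member, a gap of 3.2 kcal/mol with the methyl member as the lower. In a conductor-like polarizable continuum model of toluene the barrier is 13.3 kcal/mol for the hydrogen member and 10.0 kcal/mol for the methyl member: the two lie 3.3 kcal/mol apart, and the methyl member has the lower barrier. The change from the gas phase to the conductor-like model of toluene moves the hydrogen member's barrier by +1.4 kcal/mol and the methyl member's by +1.3 kcal/mol; the methyl member's barrier less the hydrogen member's makes a gap of -3.2 kcal/mol before the change and of -3.3 kcal/mol after, a move of 0.1 kcal/mol. With 326 pairs of 312 reactions of this class counted, by size, the median move is 0.9 kcal/mol for a barrier and 0.3 kcal/mol for a gap, and eight gaps of ten move by 0.7 kcal/mol or less; the order that is called in the gas phase, in 225 pairs, stands in the conductor-like model of toluene in 211, is turned round in none and is too close to call in 14; this pair is among those counted. If a further pair of this class is in question, the gap in the gas phase stands for the gap in the conductor-like model of toluene, give or take 0.7 kcal/mol in eight cases of ten; a barrier by itself moves by 0.9 kcal/mol in the median, at least twice as far as a gap (0.3 kcal/mol); these numbers leave aside how near the continuum model comes to the truth. Here the gap moves by 0.1 kcal/mol, which is within the allowance of 0.7 kcal/mol; the order of the two holds, with the methyl member the lower in the gas phase as in the conductor-like model of toluene.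

How often such an estimate holds was counted on some computed cases of the class; for further cases it may hold less often.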